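I start at the reactant end, where every bond stands as drawn. The step in front of me is `CC(=O)N[C@@H]1C[C@@H:5]2[C:6](=O)[O:2][C@H:8]1[CH:9]=[CH:4]2>>O=[C:6]=[O:2].CC(=O)N[C@@H]1C[CH:5]=[CH:4][CH:9]=[CH:8]1`. As drawn, from left to right, this step is a retro-Diels-Alder loss of carbon dioxide from the bicyclic adduct of a 2-pyrone and an alkene.

I read the left side atom by atom. C5 and C8 are the two bridgeheads, each with one hydrogen. C5 carries C6, the carbonyl carbon of the lactone. C8 carries O2, the ring oxygen of that lactone. O2 and C6 are bonded to each other, so a two-atom bridge spans C5 and C8. A second bridge runs through C4 and C9, which share the ring double bond. The third bridge has two carbons: a methylene on C5, and on C8 the carbon that bears the amide nitrogen. That makes three bridges, and any ring through two of them has six atoms. I commit to that reading.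

Now the right side. It holds carbon dioxide and a six-membered ring with two double bonds. The amide group and its ring carbon keep all their bonds as drawn. Two bonds break: C5-C6 and C8-O2. O2-C6 rises to a double bond. C5-C4 rises to a double bond, C9-C8 rises to a double bond, and C4-C9 drops to a single bond.

Now I need a scale for the climb. Energies are given in electronic energy at B3LYP-D3(BJ)/def2-SVP in the gas phase, unless something else is named, and a barrier is counted from the minimum at the reactant end of the path. For the bonds, charges are IAO charges and bond orders are Wiberg bond orders in the IAO basis.

I watch C5-C6 and C8-O2 along the path. In the calculation, at 50% of the stretch of the path in which the bonds change the electronic energy at B3LYP-D3(BJ)/def2-SVP in the gas phase is 29.0 kcal/mol above the minimum at the reactant end of the path, with C5-C6 at 1.73 Å (bond order 0.66), C8-O2 at 2.23 Å (0.27).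

Where does the transition state lie? The transition state comes at 51% of the stretch of the path in which the bonds change.

How high is the climb to it? The calculation gives a barrier above the minimum at the reactant end of the path, in electronic energy at B3LYP-D3(BJ)/def2-SVP in the gas phase that comes to 29.1 kcal/mol. Beside it stands a barrier above the minimum at the reactant end of the path, in electronic energy at ωB97M-V/def2-TZVP//B3LYP-D3(BJ)/def2-SVP in the gas phase that comes to 36.5 kcal/mol.

Is this transition state early or late? Early or late is judged here by the bond orders: on average the two breaking bonds have come 52% of their way at the transition state (early under 40%, late over 60%), which makes it central; the place on the way, in per cent of the stretch, is a second measure.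

Which of C8-O2 and C5-C6 has come further at that point? C8-O2 is further along than C5-C6 at the transition state.

And do these two bonds change together, or one after the other? Along the path C8-O2 changes before C5-C6. Along the path the bonds change in one stage.

Where does each bond reach the midpoint of its change? C8-O2 has made half of its change by 37% of the stretch of the path in which the bonds change, and C5-C6 has made half of its change by 62% of that stretch.

I stay with C5-C6 and C8-O2 for one more look. On the computed path, at 75% of the stretch of the path in which the bonds change the electronic energy at B3LYP-D3(BJ)/def2-SVP in the gas phase is 22.0 kcal/mol above the minimum at the reactant end of the path, with C5-C6 at 2.04 Å (bond order 0.29), C8-O2 at 2.42 Å (0.07). The point at 75% of that stretch is not the path's end: its energy stands 31.8 kcal/mol above the minimum at the product end of the path. The step has a -9.8 kcal/mol reaction energy between the minima at the two ends of the path, in electronic energy at B3LYP-D3(BJ)/def2-SVP in the gas phase.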